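Start with what the drawings give you. The dipole in both reactions is the same nitrile sulfide, `COC(=O)C[C:1]#[N+:3][S-:2]`: C1 carries the methylene with the ester group, N3 stands in the middle and S2 is the end atom. The alkene partner is `C/[CH:5]=[CH:9]/SC` in the methylthio member and `C/[CH:5]=[CH:9]/C=O` in the formyl member. In each of them C5 bears a methyl group. What changes? Only the group on C9, and C9 is itself a reacting atom: C1-C9 forms at one end, and S2-C5 forms at the other.

What might you expect from that? The forecaster reasoned that the sulfur end of the dipole would be electron-rich and would pair best with an electron-poor alkene. The forecaster expected the formyl group to pull electron density out of the double bond and to lower its empty orbital. With the methylthio group the alkene should be electron-rich, and the gap between the orbitals that meet should be wider. The forecaster argued that joining C1 to C9 would then fight the polarity of that alkene. The forecaster concluded that the formyl member would have the lower barrier and guessed a size for the gap.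

Barriers are counted from the separated molecules; unless something else is named they are given in electronic energy, in the gas phase, at ωB97M-V/def2-TZVP//B3LYP-D3(BJ)/def2-SVP. The blind forecast that the formyl member would have the lower barrier holds: the barrier in electronic energy above the separated molecules at ωB97M-V/def2-TZVP//B3LYP-D3(BJ)/def2-SVP in the gas phase for the methylthio member, 8.5 kcal/mol, is higher than that for the formyl member, 3.2 kcal/mol. And the size of the gap? The blind forecast of 6.0 kcal/mol for the gap by which the formyl member would lie below the other, both barriers taken in electronic energy above the separated molecules at ωB97M-V/def2-TZVP//B3LYP-D3(BJ)/def2-SVP in the gas phase, came out 0.7 kcal/mol too large, which counts as a hit. Side by side, the barrier in electronic energy above the separated molecules at ωB97M-V/def2-TZVP//B3LYP-D3(BJ)/def2-SVP in the gas phase of the methylthio member lies 5.3 kcal/mol above that of the formyl member.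

Now open the two transition states. The varied group stands on C9. The next bond to ask about is C1-C9. C1-C9 at the transition state of the formyl member, 2.27 Å, is longer than that bond at the transition state of the methylthio member, 2.22 Å. What about the other forming bond, S2-C5, at the methyl-bearing carbon? S2-C5 at the transition state of the methylthio member, 2.77 Å, is longer than that bond at the transition state of the formyl member, 2.57 Å.

How far have the two forming bonds come? Bond orders are Wiberg bond orders in the IAO basis, at B3LYP-D3(BJ)/def2-SVP. The mean share of their change in bond order that the two forming bonds have made at the transition state of the formyl member, 31%, and that at the transition state of the methylthio member, 28%, are about the same. Within one member the picture is plain: at the transition state of the methylthio member, C1-C9 and S2-C5 are about equally far along. How evenly do the bonds change across the pair? The synchronicity at the transition state of the formyl member, 0.85, is smaller than that at the transition state of the methylthio member, 0.95. Where on the path do these saddle points stand? The transition state is early in both members. And where does the step end? The reaction energy in electronic energy between the separate, relaxed molecules of the two sides at ωB97M-V/def2-TZVP//B3LYP-D3(BJ)/def2-SVP in the gas phase for the methylthio member, -55.6 kcal/mol, is lower than that for the formyl member, -50.3 kcal/mol.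

Now set the barrier beside the distances: which distance at the transition state goes with the barrier in this pair?

In this pair the lower barrier in electronic energy above the separated molecules at ωB97M-V/def2-TZVP//B3LYP-D3(BJ)/def2-SVP in the gas phase goes with the shorter S2-C5 distance at the transition state.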